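What does this step cost? The step as drawn: `O=C(C[N:9](CCC[CH2:3][Br:4])CCC)Nc1ccc([C@H]2NC(=O)[C@H](c3ccccc23)C)cc1>>c1c(ccc(c1)[C@H]1NC(=O)[C@H](c2c1cccc2)C)NC(=O)C[N+:9]1(CCC)CCC[CH2:3]1.[Br-:4]`.

Read left to right, the step is a cyclisation in which an amine drives out bromide from its own chain.

Two bonds change: N9-C3 forms and C3-Br4 breaks. In the reactant, N9 is a neutral tertiary amine nitrogen carrying three carbon groups: a propyl group, the chain that terminates in C3, and a methylene group attached to an amide carbonyl. C3 is a methylene carbon holding two hydrogens, its neighbour in the chain and Br4. The product bears a formal positive charge on N9, and bromide is a separate ion with a formal negative charge. The ring that closes has five members, four carbons and one nitrogen. The amide group and both stereocentres carry no changing bond.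

What has to be known about the saddle point? How long is each of the two bonds there, and how does that length compare with the same bond in the structures on either side? For those two reference values, the computation shows C3-Br4 at 1.95 Å at the reactant end of the path, and N9-C3 measuring 1.52 Å in the path's last minimum. The optimised transition state has lengths of 2.05 Å for N9-C3 and 2.48 Å for C3-Br4 at the saddle point.

A length alone leaves a further question open: how much bonding do these two distances carry? In what follows, GFN2-xTB gave the bond orders, of Wiberg's kind. The transition state shows a bond order of 0.32 for N9-C3 at the transition state and a bond order of 0.56 for C3-Br4.

That leaves the opening question, and it needs an energy. The scale is gas-phase free energy (1 atm, 298 K, low modes after Grimme), from the starting minimum, save where noted. A neural network potential named OrbMol v2 supplied the structures and energies. The computation finds a 31.2 kcal/mol barrier for this step. The path was traced from one starting conformer.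

And where does the step finish? Its computed result is a reaction energy that comes to -1.5 kcal/mol from start to end of the path, the products staying together as an ion pair. The potential aims to copy ωB97M-V in def2-TZVPD.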